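`COC(=O)[c:2]1nc[cH:9][n:8][n:1]1.COB(OC)[C:6]#[CH:7]`

Two bonds have to be made, C2-C6 and C9-C7, and two have to be broken, C2-N1 and N8-C9, in this reaction: `COC(=O)[c:2]1nc[cH:9][n:8][n:1]1.COB(OC)[C:6]#[CH:7]>>COB(OC)[c:6]1[c:2](C(=O)OC)nc[cH:9][cH:7]1.[N:8]#[N:1]`. As drawn, from left to right, this step is a Diels-Alder reaction of a triazine or pyridazine with an alkyne in which dinitrogen leaves in the same kinetic step. From the saddle point the path followed at this level leads down to the aromatic ring and dinitrogen and passes the bicyclic adduct's geometry without stopping at a minimum. The triazine, `COC(=O)[c:2]1nc[cH:9][n:8][n:1]1`, is a six-membered ring of three nitrogens and three carbons. N1 and N8 stand side by side in that ring, with C2 bonded to N1 and C9 bonded to N8. C2 carries the methyl ester group and has the third ring nitrogen, which has no label, as its other ring neighbour. C9 carries a hydrogen, and its other ring neighbour is an unlabelled carbon that also bears a hydrogen. The alkyne, `[CH:7]#[C:6]B(OC)OC`, has a triple bond between C6 and C7. C6 carries a boron atom with two methoxy groups on it, and C7 carries a hydrogen. C2-C6 forms between the ester-bearing ring carbon and the boron-bearing alkyne carbon, and C9-C7 forms between the two carbons that bear hydrogen. N1 and N8 leave the ring as dinitrogen, `N#N`, held by a triple bond. New in the other product, `COB(OC)[c:6]1[cH:7][cH:9]cn[c:2]1C(=O)OC`, is a six-membered ring with one nitrogen, in which C6 and C7 are neighbouring ring atoms: C6 bears the boron group and C7 bears its hydrogen. In this class two molecules meet at the saddle point; level, geometries and harmonic frequencies: B3LYP-D3(BJ)/def2-SVP; ideal gases, 298.15 K, 1 atm each; barriers count from the separated molecules. Three terms lead from the electronic barrier to the free energy of activation: zero-point energy, thermal enthalpy, and minus the temperature times the entropy, each as a change. This step's barrier goes from 11.5 kcal/mol in electronic energy to 28.2 kcal/mol in free energy: by +16.7 kcal/mol. By itself the entropy term is +16.3 kcal/mol: two molecules that moved freely are one unit at the saddle point, and that motion is now vibration. Four in five of 40 counted steps of the class show a correction from +12.2 kcal/mol to +14.7 kcal/mol, median +13.8 kcal/mol; this step's correction lies over that range. To estimate a further step of this class, add 13.8 kcal/mol to its electronic barrier and expect to be within 1.6 kcal/mol, as for at least four in five counted steps. Checked on this step itself: 25.3 kcal/mol from the rule, 28.2 kcal/mol from the calculation, a distance of 2.9 kcal/mol, outside the margin.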